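The forecaster could see the structures, the bonds that change, the level, the medium and what was asked, and it saw no number of the calculation. What lay before it was this reaction: `C=C/[CH:5]=[N+:7](/C)[CH2-:8].C/[CH:6]=[CH:3]\CC#N>>C=C[C@@H:5]1[N:7](C)[CH2:8][C@@H:6](C)[C@H:3]1CC#N`. As drawn, from left to right, this step is a 1,3-dipolar cycloaddition of an azomethine ylide to an alkene. In the drawing, partner A is `C=C/[CH:5]=[N+:7](\[CH2-:8])C`, which bears C5, N7 and C8, and partner B is `C/[CH:6]=[CH:3]\CC#N`, which bears C3 and C6.

The structures can be read directly. Partner A carries a vinyl group on C5 and a methyl group on N7, and C8 is a bare methylene end. As drawn, N7 bears the positive charge and C8 the negative one. Partner B is a cis alkene in which C6 bears a methyl group and C3 bears a cyanomethyl group. The bonds C5-C3 and C8-C6 form, and they close a five-membered ring that contains N7. In the product, C5-N7 and C3-C6 are single bonds.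

The forecaster reasoned that the vinyl group on C5 would stabilise the dipole somewhat. The forecaster judged that the alkene was essentially unactivated, with neither substituent conjugated to the double bond. The forecaster expected the cis pair of substituents to raise the barrier a bit. The forecaster inferred its figure for the barrier from these three considerations. C8 should be the more nucleophilic end of the dipole, and it should approach C6, which would carry only a methyl group. The forecaster expected C8-C6 to be the shorter bond at the transition state, and it expected C5-C3 to be the longer one because both of its carbons would be more encumbered. The forecaster reasoned that two sigma bonds and a ring would form at the expense of two pi systems. That should make the reaction strongly exothermic. The transition state should then be early, with both forming bonds still long.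

The calculation can now be taken one question at a time, beginning with the geometry. The optimised structure has a single imaginary frequency of 355i cm-1, and along the path the bonds change in one stage. One of the ring-closing contacts comes out as a C5-C3 distance of 2.55 Å at the transition state. The forecast of 2.35 Å for C5-C3 came out 0.20 Å too short. The other contact stands at a C8-C6 distance of 2.23 Å. The forecast of 2.20 Å for C8-C6 came out 0.03 Å too short, which counts as a hit. For comparison, the optimised path ends with a C5-C3 distance of 1.56 Å at the product end of the path and a C8-C6 distance of 1.53 Å.

Distances alone leave the electronic progress open, and bond orders address it. Here, the charges are IAO charges and the bond orders are of Wiberg's kind, in the IAO basis, at B3LYP-D3(BJ)/def2-SVP. The new contacts carry a bond order of 0.24 for C5-C3 at the transition state and a bond order of 0.36 for C8-C6. Among the bonds already present in the partners, the same structure has a bond order of 1.27 for C5-N7, a bond order of 1.56 for C3-C6 and a bond order of 1.30 for N7-C8. The two forming bonds have made 29% of their change in bond order on average. The blind forecast that the transition state would be early holds: the transition state is early.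

The orbitals and the flow of charge are the next matter. Between the two partners, the gap from the HOMO of partner A to the LUMO of partner B at B3LYP-D3(BJ)/def2-SVP, 4.0 eV, is smaller than the gap from the HOMO of partner B to the LUMO of partner A at B3LYP-D3(BJ)/def2-SVP, 6.5 eV. In the computed structure, partner A has given up 0.13 e of charge at the transition state, and partner B has taken up 0.13 e of charge at the transition state.

Energies come last. For all that comes now, here the level is ωB97M-V/def2-TZVP//B3LYP-D3(BJ)/def2-SVP in the gas phase, energies are told in electronic energy and a barrier is measured from the separated molecules, save where something else is named. This step's numbers are for its endo transition state, which lies above the exo one. The overall step comes to a reaction energy that comes to -70.0 kcal/mol between the separate, relaxed molecules of the two sides, in electronic energy at ωB97M-V/def2-TZVP//B3LYP-D3(BJ)/def2-SVP in the gas phase. On the cost of reshaping the partners, the electronic distortion energy of partner A at B3LYP-D3(BJ)/def2-SVP in the gas phase, 9.0 kcal/mol, and that of partner B, 9.2 kcal/mol, are about the same. Opposite that cost stands an electronic interaction energy of -20.5 kcal/mol between the two distorted partners at the transition state at B3LYP-D3(BJ)/def2-SVP in the gas phase. The climb appears in three computed figures. One of them is a 9.5 kcal/mol barrier above the complex of the two partners, in electronic energy at ωB97M-V/def2-TZVP//B3LYP-D3(BJ)/def2-SVP in the gas phase. Another is an 8.8 kcal/mol barrier above the separated molecules, in electronic energy at B3LYP/6-31G(d)//B3LYP-D3(BJ)/def2-SVP in the gas phase. The third is a 1.4 kcal/mol barrier above the separated molecules, in electronic energy at ωB97M-V/def2-TZVP//B3LYP-D3(BJ)/def2-SVP in the gas phase. The blind forecast of 14.0 kcal/mol for the barrier in electronic energy above the separated molecules at ωB97M-V/def2-TZVP//B3LYP-D3(BJ)/def2-SVP in the gas phase came out 12.6 kcal/mol too high.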